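How far along its path does the saddle point of this step lie, how does that go with the reaction energy, and does this step go with its class?

As drawn, the step is `CC(=O)O[C:3]1=[CH:8][CH:6]=[CH:5][C@H:9]1[SiH:7](C)C>>CC(=O)O[C@:3]1([SiH:7](C)C)[CH:8]=[CH:6][CH:5]=[CH:9]1`. In the reactant, the silicon atom Si7 is attached to C9 and bears one hydrogen and two methyl groups. C9 carries one hydrogen of its own, and its ring neighbours are C3 and C5. C3 is a doubly bonded ring carbon with an acetoxy group on it, joined through the single-bonded oxygen of the ester. The ring neighbours of C3 are C9 and C8. C8, C6 and C5 each carry one hydrogen.

As drawn, from left to right, this step is a [1,5]-sigmatropic shift of a silyl group around a cyclopentadiene ring.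

The ring in both drawn molecules has five carbon atoms. Going round, its atoms run C3, C8, C6, C5, C9 and back to C3. In the reactant the ring double bonds are C3-C8 and C6-C5, and C9 is the saturated ring carbon. In the product the ring double bonds are C8-C6 and C9-C5, and C3 is the saturated ring carbon.

Two bonds to silicon change: Si7-C3 forms and Si7-C9 breaks. C3 and C9 are ring neighbours in both structures, so the silicon group passes from one ring atom to the adjacent one. Inside the ring, C3-C8 drops to a single bond, and C6-C5 drops to a single bond as well. C9-C5 rises to a double bond, and C8-C6 rises to a double bond too.

The silicon group keeps its hydrogen and its two methyl groups throughout. The acetoxy group stays on C3, so in the product C3 carries both the acetoxy group and Si7, and it bears no hydrogen. C9 keeps its hydrogen and is now a doubly bonded ring carbon, with C3 and C5 still as its neighbours. The acetoxy group therefore sits on one of the two carbons between which silicon passes: on the receiving carbon, and next to the carbon that silicon leaves.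

At B3LYP-D3(BJ)/def2-SVP in the gas phase: electronic energies, counted from the minimum at the reactant end of the path; a bond's progress is the share made of its change in Wiberg bond order between the path's two ends. The step has a barrier of 16.3 kcal/mol and a reaction energy of +8.0 kcal/mol. The saddle point in numbers: Si7-C3 2.21 Å (bond order 0.39) and Si7-C9 2.25 Å (bond order 0.35). At the saddle point the two forming and breaking bonds have come 54% of their way on the mean; its class, 152 steps computed alike, has a median of 51%, with eight of ten from 49% to 54%: this step lies at the upper edge of that span, within a point of its end. Cut in two at their median reaction energy, +1.4 kcal/mol, these steps part so: the half with the lower reaction energies has its saddle points at a median of 50%, the other half at 52%: in this class the bonds have come less far at the saddle points of the steps with the lower reaction energies; this step is of the half with the higher reaction energies. Three classes computed alike, in the order of their median reaction energies, each with that median and with the median of how far the bonds have come at its saddle points: 145 steps of the kind a 1,3-dipolar cycloaddition of an azide to an alkyne: -66.6 kcal/mol, 22%; 657 steps of the kind a 1,3-dipolar cycloaddition of a diazo compound to an alkene: -23.3 kcal/mol, 34%; this step's own class, 152 steps: +1.4 kcal/mol, 51%. On a next step of this step's class allow for 3 points to either side of the class's median: eight of ten or more of its steps lie within that; less far the lower that next step's reaction energy. At the more reliable ωB97M-V/def2-TZVP the median reaction energy for the 1,3-dipolar cycloaddition of a diazo compound to an alkene would be about -31 kcal/mol in place of -23.3 kcal/mol.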